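`c1ccoc1/[CH:9]=[CH:7]/C(c1nc2c(c([nH]1)=O)cccc2)=O.[CH:1]1=[CH:5]C[CH:3]=[CH:4]1.c1ccc(cc1)Nc1c(c(=O)c1=O)Nc1ccccc1`

What barrier and what lengths of the forming bonds C9-C3 and C7-C5 belong to the transition state of the step `c1ccoc1/[CH:9]=[CH:7]/C(c1nc2c(c([nH]1)=O)cccc2)=O.[CH:1]1=[CH:5]C[CH:3]=[CH:4]1.c1ccc(cc1)Nc1c(c(=O)c1=O)Nc1ccccc1>>[CH:1]1[C@H:5]2C[C@@H:3]([CH:4]=1)[C@@H:9]([C@H:7]2C(c1[nH]c(=O)c2c(n1)cccc2)=O)c1ccco1.c1(c(c(=O)c1Nc1ccccc1)=O)Nc1ccccc1`?

On seeing the structures, the forecaster reasoned that the cyclopentadiene would act as the diene through C3 and C5 and that C7-C9 of the substrate would act as the dienophile. It reasoned that the acyl group on an electron-poor heteroaromatic ring should activate this dienophile fairly strongly. The forecaster thought that the two nitrogen-hydrogen groups of the diphenylsquaramide should make the substrate more electrophilic. The forecaster reasoned that the lowest unoccupied orbital would have its largest coefficient on C9, so the diene should attack there first. Charge would then build up around C7 and the carbonyl group. The forecaster concluded that C9-C3 would be clearly shorter than C7-C5 in the transition state.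

The furyl group on C9 was thought to work against this. The forecaster argued that donation from this group should weaken the electrophilicity of C9 and that its conjugation with the enone would be lost. It judged that these effects should raise the barrier and temper the difference between the two forming bonds, but that the polarization by the carbonyl group should remain the stronger effect. The forecaster expected activation by the diphenylsquaramide to lower the barrier of a beta-substituted enone with cyclopentadiene. From all this the forecaster guessed one value for the barrier and one length for each forming bond.

The reaction is a Diels-Alder reaction of an unsaturated carbonyl compound with a squaramide beside it.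

The drawn structures fix what has to change. C7 carries the carbonyl group and C9 carries the furan ring. In the drawn product C9-C3 and C7-C5 are new bonds, C7-C9, C3-C4 and C1-C5 each drop to a single bond, and C4-C1 becomes a double bond. The diphenylsquaramide is the same on both sides as drawn.

A neural network potential named OrbMol v2 gave both geometries and energies. The potential was built to copy ωB97M-V with def2-TZVPD. A small network taught on like steps at the potential's target DFT level corrected both geometries and energies. The scale is gas-phase electronic energy, from the reactant-side minimum; in that minimum the molecules lie together as one complex.

For the step as a whole the computation finds a reaction energy of -15.4 kcal/mol between the minima at either end, with the products still together as one complex. The climb to the saddle point comes out as a 17.1 kcal/mol barrier. The blind forecast of 15.0 kcal/mol for the barrier lay 2.1 kcal/mol too low. One conformer and arrangement of the partners was followed, and a lower one is not ruled out.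

Now the transition state itself. Bond orders are Wiberg values, computed with GFN2-xTB. The two forming bonds appear as C9-C3 with a bond order of 0.45 at the transition state and C7-C5 with a bond order of 0.16. The dienophile bond appears as C7-C9 with a bond order of 1.31. On the cyclopentadiene side stand C3-C4 with a bond order of 1.37, C4-C1 with a bond order of 1.39 and C1-C5 with a bond order of 1.52.

The distances come next. The product has C9-C3 measuring 1.57 Å at the path's product end and C7-C5 at 1.58 Å in the path's last minimum. The computed saddle point has C9-C3 measuring 1.98 Å. The guess of 2.08 Å for C9-C3 came out 0.10 Å too long. At the second forming bond, the same structure has C7-C5 of length 2.53 Å in the transition state. The guess of 2.55 Å for C7-C5 was 0.02 Å too long. The drawing leaves out a hydrogen bond from a hydrogen on nitrogen of the diphenylsquaramide to a carbonyl oxygen (two bonds from C7), present at all three points. The drawing leaves out a hydrogen bond from another hydrogen on nitrogen of the diphenylsquaramide to a carbonyl oxygen (two bonds from C7), present at all three points.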